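Which bonds have to be broken, and which made, in `Clc1cccc([C:4]2=[CH:2][C@@H:9]3O[C@H:3]2[CH:5]=[CH:7]3)c1>>Clc1cccc(-[c:4]2[cH:2][cH:9]o[cH:3]2)c1.[CH:7]#[CH:5]`?

The step drawn here, read from left to right, is a retro-Diels-Alder loss of an alkyne from a 7-oxanorbornadiene to a furan.

Two bonds break: C9-C7 and C3-C5. The bonds made lie between atoms that are already joined in the reactant. C9-C2 rises to a double bond, C4-C3 rises to a double bond, and C5-C7 rises to a triple bond, while C2-C4 drops to a single bond.

What does the reactant look like around these bonds? It is a bicycle whose two bridgehead carbons, C3 and C9, each bear one hydrogen. Three bridges join them. One is the single oxygen atom. The second is the pair C4 and C2, joined by a double bond, with C4 attached to C3 and C2 attached to C9. The third is the pair C5 and C7, also joined by a double bond, with C5 attached to C3 and C7 attached to C9.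

What else sits at the reacting atoms? C4 carries the one substituent, a meta-chlorophenyl group. C2, C5 and C7 each carry one hydrogen. The two bonds that break are therefore different as drawn: C3 is attached to the substituted carbon C4, and C9 is attached to C2, which bears hydrogen.

What comes out? C5 and C7 leave with their hydrogens as ethyne, `C#C`. The oxygen stays bonded to C3 and C9, and the five-membered ring that remains is the furan `Clc1cccc(-[c:4]2[cH:2][cH:9]o[cH:3]2)c1`, with its two new ring double bonds and the aryl group on C4.

Electronic energies in the gas phase, barriers from the reactant at its lowest located minimum; both levels on geometries from B3LYP-D3(BJ)/def2-SVP.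

This step's barrier reads 38.1 kcal/mol at M06-2X/def2-TZVP and 41.7 kcal/mol at ωB97M-V/def2-TZVP, a move by +3.6 kcal/mol. Its class, 193 steps computed alike, has a median of +3.8 kcal/mol for that change, with eight of ten from +3.3 kcal/mol to +4.4 kcal/mol: this step lies inside that span. For a next step of this class computed alike: add the class's median to the barrier at M06-2X/def2-TZVP and allow for 0.6 kcal/mol: in eight of ten or more of these steps the sum lay that near the barrier at ωB97M-V/def2-TZVP. This step's own sum, 41.9 kcal/mol, misses its barrier at ωB97M-V/def2-TZVP by 0.2 kcal/mol: within the allowance; with nothing added the two barriers lie 3.6 kcal/mol apart; this step is one of the 193 steps counted.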